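Start from what is drawn, with the groups at the reacting atoms in view: `[CH:5]#[N+:9][NH-:6].C[C:2](C)=[CH2:8]>>C[C:2]1(C)[CH:5]=[N:9][NH:6][CH2:8]1`. As drawn, from left to right, this step is a 1,3-dipolar cycloaddition of a nitrile imine to an alkene.

On the left, `[CH:5]#[N+:9][NH-:6]` is a chain of three heavy atoms, C5, N9 and N6, with nothing beyond hydrogen on it. C5 is a terminal carbon with one hydrogen, joined to N9 by a triple bond. N9 has no hydrogen and holds the formal plus charge. N6 bears one hydrogen and the formal minus charge, and a single bond joins it to N9. The partner, `[CH2:8]=[C:2](C)C`, is an alkene with two different ends. C2 carries two methyl groups and no hydrogen. C8 is a methylene end with two hydrogens. C2 and C8 share the double bond.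

Now the changes, as drawn. Each end of the chain meets one alkene carbon. C5-C2 forms between the chain's carbon and the alkene carbon with the methyl groups. N6-C8 forms between the chain's terminal nitrogen and the methylene end. C5-N9 drops to a double bond. C2-C8 drops to a single bond. No bond to hydrogen forms or breaks, and no atom leaves.

What is new in `C[C:2]1(C)[CH:5]=[N:9][NH:6][CH2:8]1` is a five-membered ring of C2, C5, N9, N6 and C8, with both formal charges gone. C2 now bears its two methyl groups and ring bonds to C5 and C8. C5 has its one hydrogen and a double bond to N9. N6 has its hydrogen and a bond to the ring's methylene carbon, C8.

Both barriers count from the separated molecules, at B3LYP-D3(BJ)/def2-SVP in the gas phase, with geometries and harmonic frequencies of that level; in this class two molecules meet at the saddle point. Vibrations keep half a quantum each even at absolute zero: the zero-point energy; its change on the way to the saddle point goes into the barrier. The barrier goes from 8.5 kcal/mol in electronic energy to 9.9 kcal/mol with zero-point energy: by +1.4 kcal/mol. Four in five of 176 counted reactions of the class show a correction from +0.8 kcal/mol to +1.6 kcal/mol, median +1.4 kcal/mol. A margin of 0.6 kcal/mol around the electronic barrier plus 1.4 kcal/mol took in at least four in five of these reactions: keep it for a further reaction. Here: 8.5 kcal/mol plus 1.4 kcal/mol makes 9.9 kcal/mol, against 9.9 kcal/mol computed: 0.0 kcal/mol apart, inside the margin.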